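The forecaster had only the drawn structures, the bonds that change, the level and the medium to go on, and no number of the calculation reached it. What it looked at was this reaction: `C/[N:6]=[N+:7](\C)[N-:3]C(=O)C(F)(F)F.COC(=O)[CH:9]=[CH2:8]>>COC(=O)[C@@H:9]1[N:6](C)[N:7](C)[N:3](C(=O)C(F)(F)F)[CH2:8]1`. The step drawn here, read from left to right, is a 1,3-dipolar cycloaddition of an azimine to an alkene. Partner A is `C/[N:6]=[N+:7](\C)[N-:3]C(=O)C(F)(F)F`, which bears N3, N6 and N7, and partner B is `[CH2:8]=[CH:9]C(=O)OC`, which bears C8 and C9.

Reading along the chain of three nitrogens, N7 stands in the middle with a methyl group and the formal positive charge. N6 at one end carries a methyl group. N3 at the other end carries the trifluoroacetyl group and the formal negative charge. On the alkene, C8 is the bare methylene end and C9 bears the ester group. Two bonds form, N6-C9 and N3-C8. In the same step N6-N7 drops to a single bond and C9-C8 drops to a single bond. The product is drawn with a five-membered ring holding three nitrogens and two carbons.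

The forecaster reasoned that azimines were fairly stabilized dipoles. It reasoned that the trifluoroacetyl group depleted the N3 end further. The forecaster expected these two features to raise the barrier. For the lengths, the forecaster reasoned that N3 carried the formal negative charge and that C8 was the open electrophilic end of the alkene. It expected the N3-C8 bond to be the shorter of the two at the transition state. It expected N6-C9 to lag behind at the carbon bearing the ester group. The forecaster expected the transition state itself to come early.

Now the calculation. The level is ωB97M-V/def2-TZVP//B3LYP-D3(BJ)/def2-SVP in the gas phase and the energies are given in electronic energy, unless something else is named; a barrier is counted from the complex of the two partners. Across the whole step the calculation arrives at a reaction energy of -27.0 kcal/mol in electronic energy between the minima at the two ends of the path at ωB97M-V/def2-TZVP//B3LYP-D3(BJ)/def2-SVP in the gas phase. To get there the two molecules have to clear a barrier in electronic energy above the complex of the two partners at ωB97M-V/def2-TZVP//B3LYP-D3(BJ)/def2-SVP in the gas phase that comes to 14.1 kcal/mol. The blind forecast of 16.0 kcal/mol for the barrier in electronic energy above the complex of the two partners at ωB97M-V/def2-TZVP//B3LYP-D3(BJ)/def2-SVP in the gas phase lies 1.9 kcal/mol over the calculated value and counts as a hit.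

What goes into that climb? Bending the two molecules into their transition-state shapes has a price, and here the electronic distortion energy of partner B at B3LYP-D3(BJ)/def2-SVP in the gas phase, 9.5 kcal/mol, is larger than that of partner A, 7.1 kcal/mol. Against that price stands an electronic interaction energy of -20.0 kcal/mol between the two distorted partners at the transition state at B3LYP-D3(BJ)/def2-SVP in the gas phase. The frontier orbitals come next. Partner A has the HOMO of partner A at -7.2 eV at B3LYP-D3(BJ)/def2-SVP and the LUMO of partner A at -2.8 eV at B3LYP-D3(BJ)/def2-SVP. Partner B has the HOMO of partner B at -7.6 eV at B3LYP-D3(BJ)/def2-SVP and the LUMO of partner B at -1.4 eV at B3LYP-D3(BJ)/def2-SVP. Pairing them across, the gap from the HOMO of partner A to the LUMO of partner B at B3LYP-D3(BJ)/def2-SVP, 5.8 eV, is larger than the gap from the HOMO of partner B to the LUMO of partner A at B3LYP-D3(BJ)/def2-SVP, 4.8 eV.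

Now to the geometry. The transition state here has the endo shape, with the ester carbonyl group s-cis to the C9-C8 double bond. As for the course of the reaction, the path runs in one stage, and the saddle point has a single imaginary frequency of 366i cm-1. The optimised structure has an N6-C9 distance of 2.27 Å at the transition state. The forecast of 2.45 Å for N6-C9 is 0.18 Å longer than the calculated value. At the other end of the dipole the same structure has an N3-C8 distance of 1.94 Å. The forecast of 2.15 Å for N3-C8 is 0.21 Å longer than the calculated value. Side by side, N6-C9 at the transition state, 2.27 Å, is longer than N3-C8, 1.94 Å. For comparison, the path ends with an N6-C9 distance of 1.47 Å at the product end of the path and an N3-C8 distance of 1.48 Å. In the motion across the saddle point, of the stretching of the two forming bonds in the imaginary mode, N3-C8 makes up 71%.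

How far have the bonds come? A yardstick is needed for that, and the bond orders are of Wiberg's kind, in the IAO basis, at B3LYP-D3(BJ)/def2-SVP. On that scale the two new bonds show an N6-C9 bond order of 0.30 at the transition state and an N3-C8 bond order of 0.47. The two bonds already in place show an N6-N7 bond order of 1.42 and a C9-C8 bond order of 1.39. Put as progress, N6-C9 stands at 30% of its change in bond order, and N3-C8 stands at 47% of its change in bond order. The two forming bonds have made 39% of their change in bond order on average, with a synchronicity of 0.78 at the transition state. The blind forecast that the transition state would be early holds: this is an early transition state.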